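Two neighbouring carbons carry the reacting groups in `C[C:2]([OH:4])([C:7](=O)O)[C:8](CO)=[O:9]>>C[C:2](=[O:4])[C:8](CO)([OH:9])[C:7](=O)O`: C2 bears a methyl group, a hydroxyl group through O4 and a carboxylic acid group through C7, and C8 is a ketone carbon with O9 as its carbonyl oxygen and a hydroxymethyl group at its side. What changes in this step is this: a carbon-carbon bond forms, a hydrogen-oxygen bond forms, a carbon-carbon bond breaks, a hydrogen-oxygen bond breaks, a carbon-oxygen single bond becomes a double bond and a carbon-oxygen double bond becomes a single bond; the class of this step holds steps that start from one molecule, taken from two public data sets and computed anew, that share one pattern of such changes with it. Of a structure only the changing bonds, and which of them have an atom in common, decide on membership; 10 non-hydrogen atoms is the largest member's size. Read as one molecule, the starting material is a carboxylic acid whose alpha carbon C2 is a tertiary alcohol carbon, with the ketone right next door and a primary alcohol at the end of the chain. What a synthetic chemist notices is a change to the carbon skeleton: the acid carbon C7 leaves C2 and lands on C8. The C2-C7 bond breaks and the C7-C8 bond forms. In the same step, H4 passes from one oxygen to the other: the O4-H4 bond breaks and the O9-H4 bond forms. The C2-O4 bond rises to a double bond, and the C8-O9 bond drops to a single bond. At the saddle point the reacting atoms H4, C2, O4, C7, C8 and O9 form a ring of six atoms. The product `C[C:2](=[O:4])[C:8]([OH:9])(CO)[C:7](=O)O` is an isomer of the starting material, new in two places: C2 is now the carbonyl carbon of a methyl ketone, and C8 is a tertiary alcohol carbon holding the hydroxyl oxygen O9, the hydroxymethyl group and the acid carbon C7. Geometries from B3LYP-D3(BJ)/def2-SVP; on them electronic energies in the gas phase, barriers from the minimum at the reactant end of the path. This step's barrier reads 40.5 kcal/mol at B3LYP-D3(BJ)/def2-SVP and 44.1 kcal/mol at ωB97M-V/def2-TZVP, a move by +3.6 kcal/mol. That move has a median of +4.3 kcal/mol in its class (178 steps computed alike) and runs from +1.9 kcal/mol to +7.0 kcal/mol in eight of ten: this step lies inside that span. The barrier at ωB97M-V/def2-TZVP of a next step computed alike is estimated by its barrier at B3LYP-D3(BJ)/def2-SVP with the class's median added, give or take 2.7 kcal/mol: the sum lay that near in eight of ten or more of the steps counted. For this step the sum of 40.5 kcal/mol and the median is 44.8 kcal/mol; the barrier at ωB97M-V/def2-TZVP is 44.1 kcal/mol, 0.7 kcal/mol away, within the allowance; without the median the distance is 3.6 kcal/mol. The 178 steps counted include this step.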